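`COc1ccccc1[C@@:8]1(C(F)(F)F)[CH2:4][C:3](=O)[O:2]1`

Two groups sit on C8 in this reaction, a trifluoromethyl group and an aryl ring with a methoxy group ortho to C8: `COc1ccccc1[C@@:8]1(C(F)(F)F)[CH2:4][C:3](=O)[O:2]1>>COc1ccccc1[C:8](C(F)(F)F)=[O:2].O=[C:3]=[CH2:4]`. As drawn, from left to right, this step is a [2+2] cycloreversion of a beta-lactone to a ketene and a carbonyl compound.

What stands on the left? One molecule, the beta-lactone, and its ring has four atoms. Go round that ring once: O2 is bonded to C8 and to C3, C3 carries a carbonyl oxygen outside the ring and is bonded to C4, and C4 is a methylene carbon bonded to C8. C8 has four different partners, and the drawing marks it as a stereocentre. The neighbours of the reacting atoms are unevenly shared out, then: all the substitution is on C8, and C4 bears hydrogens alone.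

What stands on the right? Two molecules. One is the aryl trifluoromethyl ketone `COc1ccccc1[C:8](=[O:2])C(F)(F)F`, whose carbonyl carbon is C8 and whose carbonyl oxygen is O2, and its drawing has no stereocentre. The other is ketene, `[CH2:4]=[C:3]=O`, in which C3 is bonded to the oxygen it carried in the ring and to the methylene carbon C4.

Which bonds are gone? Two bonds break, C4-C8 and O2-C3. Which are new? Between atoms that were apart on the left, none is new. C8-O2 rises to a double bond, and C4-C3 rises to a double bond.

The geometries come from B3LYP-D3(BJ)/def2-SVP and stay the same at both levels; reaction energies are differences between the separate, relaxed molecules of the two sides; electronic energies in the gas phase are used throughout. From B3LYP-D3(BJ)/def2-SVP to ωB97M-V/def2-TZVP this step's reaction energy goes from 34.2 kcal/mol to 35.4 kcal/mol, a shift of +1.2 kcal/mol. In this class, with 167 steps counted, the median shift is +1.3 kcal/mol, with eight of ten between 0.0 kcal/mol and +1.8 kcal/mol; among those counted, this step lies inside that span. On a further step of the class, add 1.3 kcal/mol to the value at B3LYP-D3(BJ)/def2-SVP, and the result estimates its reaction energy at ωB97M-V/def2-TZVP, usually to within 1.3 kcal/mol, as far as that span reaches from the median; that margin is on the change of level alone. On this step: 34.2 kcal/mol plus 1.3 kcal/mol gives 35.5 kcal/mol; at ωB97M-V/def2-TZVP the calculation gives 35.4 kcal/mol, a gap of 0.1 kcal/mol, inside the margin.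

How often such an estimate holds was counted on some computed cases of the class; for further cases it may hold less often.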